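Which bonds have to be made and broken in `C[CH:7]1C[C:6](O)=[C:5](N)[C:3]1=O>>C[CH:7]1C[C:6]1(O)[C:5](N)=[C:3]=O`, and how high is the barrier of this step?

This step is classed by the bonds that change in it: a carbon-carbon bond forms, a carbon-carbon bond breaks, a carbon-carbon single bond becomes a double bond and a carbon-carbon double bond becomes a single bond; the other members are steps that start from one molecule, taken from two public data sets and computed anew, that share this pattern. Membership goes by the changing bonds and by which of them share an atom, not by what else the molecule bears; the largest member has 10 non-hydrogen atoms.

C7-C6 has to be made and C7-C3 has to be broken, while C3-C5 rises to a double bond and C6-C5 drops to a single bond. The reactant, as drawn, is a cyclopentenone: a five-membered carbon ring made up of C3, C5, C6, C7 and one methylene group. C3 is the ketone carbon; it bears the carbonyl oxygen and is bonded to C5 and C7. C5 carries an amino group and is joined by the ring double bond to C6, which carries a hydroxyl group. C7 carries a methyl group and one hydrogen. The methylene group stands between C7 and C6, and these two atoms share no bond in the reactant. At the saddle point the reacting atoms C7, C6, C5 and C3 form a ring of four atoms. The product, as drawn, is a cyclopropane bearing a ketene chain: the new three-membered ring consists of C6, C7 and the methylene group. C6 now bears the hydroxyl group and C5, C5 bears the amino group and a double bond to C3, and C3 is the central carbon of the ketene, doubly bonded to C5 and to oxygen.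

The two barriers told here count from the minimum at the reactant end of the path; in this class one molecule passes through the saddle point; all at B3LYP-D3(BJ)/def2-SVP, geometries and harmonic frequencies too, as an ideal gas at 298.15 K and 1 atm. To reach a free energy of activation the electronic barrier is corrected for zero-point energy, for thermal enthalpy and, through minus the temperature times its change, for entropy. For this step the calculation gives 78.7 kcal/mol in electronic energy and 76.1 kcal/mol in free energy: its correction is -2.6 kcal/mol. Among 812 steps of this class the correction runs from -3.8 kcal/mol to -0.1 kcal/mol in four cases of five, with -2.1 kcal/mol as its median; the step told here lies inside that range. A margin of 2.0 kcal/mol around the electronic barrier less 2.1 kcal/mol took in at least four in five of these steps: keep it for a further step. Here: 76.6 kcal/mol with the median correction, 76.1 kcal/mol by the calculation: 0.5 kcal/mol apart, inside the margin.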